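Which bonds have to be made and broken in `N#Cc1cccc([C@@:11]23[CH:4]=[CH:2][C@@H:1]([CH:8]=[CH:3]2)[CH2:6][CH2:5]3)c1>>N#Cc1cccc(-[c:11]2[cH:4][cH:2][cH:1][cH:8][cH:3]2)c1.[CH2:6]=[CH2:5]`, and how high is the barrier of that step? The step drawn here, read from left to right, is a retro-Diels-Alder loss of an alkene from a bicyclooctadiene to an arene.

C11-C5 and C1-C6 have to break, and no new bond joins two atoms that are unbonded in the reactant. Every other change is a change of order along a bond already present. The reactant has C11 and C1 as its two bridgeheads, and three bridges of two carbons each run between them. The bridge through C4 and C2 carries one double bond, the bridge through C3 and C8 carries the other, and the bridge through C5 and C6 is saturated, made of two methylene groups. C4, C2, C3 and C8 each bear one hydrogen. C1 also bears one hydrogen, whereas C11 bears a phenyl ring with a cyano group in the meta position to the point of attachment. C11, C4, C2, C1, C8 and C3 make up a six-membered ring, which the saturated bridge spans from C11 to C1.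

C11-C5 joins the substituted bridgehead to one methylene group, and C1-C6 joins the other bridgehead to the second. With both of these bonds broken, C6-C5 rises to a double bond and the two methylene groups leave as ethene. C11-C4, C11-C3, C2-C1 and C1-C8 gain double-bond character. C4-C2 and C8-C3, double as drawn in the reactant, lose double-bond character. The six-membered ring is now a benzene ring, in which C11 bears the cyanophenyl ring and C1 bears its hydrogen.

Both barriers are electronic energies in the gas phase, counted from the reactant at its lowest located minimum, on geometries from B3LYP-D3(BJ)/def2-SVP. At B3LYP-D3(BJ)/def2-SVP this step's barrier is 26.7 kcal/mol, at B3LYP-D3(BJ)/def2-TZVP 24.3 kcal/mol: a move by -2.4 kcal/mol. The class's own record, 78 steps computed alike: a median move of -2.5 kcal/mol, eight of ten from -2.8 kcal/mol to -2.1 kcal/mol: this step lies inside that span. Add the class's median to a barrier at B3LYP-D3(BJ)/def2-SVP: in eight of ten or more of these steps the sum lay within 0.4 kcal/mol of the barrier at B3LYP-D3(BJ)/def2-TZVP; on a next step of the class allow for as much. For this step too the sum came within the allowance: 24.2 kcal/mol, 0.1 kcal/mol from its barrier at B3LYP-D3(BJ)/def2-TZVP. With the geometries unchanged, a better level, ωB97M-V/def2-TZVP, gives this step a barrier of 34.1 kcal/mol.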